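What does it cost to take these two molecules to their product, and what exactly do you pay for? Here is the step on the board: `C[C:9]#[CH:2].COC(=O)c1ccc([S:7][OH:6])cc1>>COC(=O)c1ccc([S@@:7](/[CH:2]=[CH:9]/C)=[O:6])cc1`. The step drawn here, read from left to right, is a syn addition of a sulfenic acid to an alkyne over five centres, giving the vinyl sulfoxide. Partner A is `[CH:2]#[C:9]C`, which bears C2 and C9, and partner B is `COC(=O)c1ccc([S:7][OH:6])cc1`, which bears H6, O6 and S7.

Now read the structures with me. Which bonds must change? Two bonds form and one breaks: C2-S7 is a new bond, C9-H6 is a new bond, and O6-H6 is lost. What sits around those atoms? C9 carries the methyl group, C2 is the terminal carbon with one hydrogen of its own, and S7 stands on the benzene ring with the ester group opposite it. O6 stays attached to S7, and H6 ends on C9.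

That leaves you with three questions. Does the path break into separate stages? How far has each bond travelled at the saddle point? Which partner gives up electrons on the way?

Take the stages. The path has a single stage. Next, the geometry of the saddle point. The optimised structure has C9-H6 at 1.41 Å and C2-S7 at 2.37 Å and O6-H6 at 1.20 Å at the transition state. Put that beside the ends of the path, with O6-H6 at 0.98 Å at the reactant end of the path, C9-H6 at 1.10 Å at the product end of the path and C2-S7 at 1.82 Å. To turn lengths into progress, you need a measure: the bond orders are of Wiberg's kind, in the IAO basis and the charges are IAO charges, at B3LYP-D3(BJ)/def2-SVP. The three forming and breaking bonds have made 42% of their change in bond order on average at the transition state, and the transition state is central.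

What about H6, caught between O6 and C9? At the transition state, O6-H6 and C9-H6 are about equally far along, and along the path O6-H6 and C9-H6 change together. You can watch that hydrogen in the motion across the saddle, which carries a single imaginary frequency of 1162i cm-1. Of the stretching of the three forming and breaking bonds in the imaginary mode, C9-H6 makes up 52%, and of the stretching of the three forming and breaking bonds in the imaginary mode, O6-H6 makes up 48%. Turn to the sulfur end: of the stretching of the three forming and breaking bonds in the imaginary mode, C2-S7 makes up 0%.

And the electrons? Partner B has given up 0.12 e of charge at the transition state, and partner A has taken up 0.12 e of charge at the transition state. On sulfur, you go from 0.42 e on S7 at the reactant end of the path to 0.67 e on S7 at the transition state. As for the frontier orbitals, the gap from the HOMO of partner A to the LUMO of partner B at B3LYP-D3(BJ)/def2-SVP, 5.9 eV, is smaller than the gap from the HOMO of partner B to the LUMO of partner A at B3LYP-D3(BJ)/def2-SVP, 7.5 eV.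

Now the cost. The level is ωB97M-V/def2-TZVP//B3LYP-D3(BJ)/def2-SVP in the gas phase, the energies are given in electronic energy with zero-point energy and a barrier is counted from the separated molecules, unless something else is named. The climb comes out as a 15.9 kcal/mol barrier at ωB97M-V/def2-TZVP//B3LYP-D3(BJ)/def2-SVP in the gas phase, in electronic energy with zero-point energy, above the separated molecules.

What do you pay for in that climb? Split the bill into what each partner pays to bend into shape and what the contact between them returns. The electronic distortion energy of partner A at B3LYP-D3(BJ)/def2-SVP in the gas phase, 18.2 kcal/mol, is smaller than that of partner B, 23.5 kcal/mol. The 18.2 kcal/mol of electronic energy to distort partner A, the 23.5 kcal/mol of electronic energy to distort partner B and the electronic interaction energy of -29.7 kcal/mol between them add up to the barrier of 12.0 kcal/mol in electronic energy above the separated molecules at B3LYP-D3(BJ)/def2-SVP in the gas phase.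

Last, where does the step end? The vinyl sulfoxide closes the path with a -24.4 kcal/mol reaction energy at ωB97M-V/def2-TZVP//B3LYP-D3(BJ)/def2-SVP in the gas phase, in electronic energy with zero-point energy, between the separate, relaxed molecules of the two sides.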